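Eyes on the board, everyone, and read this reaction with me: `C/[N+:5]([CH2-:8])=[CH:6]/[C:4](C)=O.C/[CH:3]=[CH:1]/C>>C[N:5]1[CH2:8][C@@H:1](C)[C@H:3](C)[C@H:6]1[C:4](C)=O`. The forecaster thought that C8 and C6 would not be equivalent ends of the dipole. As drawn, from left to right, this step is a 1,3-dipolar cycloaddition of an azomethine ylide to an alkene. Partner A is `[CH2-:8]/[N+:5](C)=[CH:6]\[C:4](C)=O`, which bears C4, N5, C6 and C8, and partner B is `C/[CH:3]=[CH:1]/C`, which bears C1 and C3.

Let us read the drawing before we go on. Which atoms carry what? C8 is a bare methylene end with no substituent and bears the formal negative charge. N5 bears the formal positive charge and a methyl group. C6 is double-bonded to N5 as drawn and carries the acetyl group through C4. In partner B, C1 and C3 each carry one methyl group. Which bonds must form? C8-C1 and C6-C3, in the same step, while C3-C1 and N5-C6 each drop to a single bond. The product is a five-membered ring with one nitrogen in it, and the acetyl group stays outside that ring.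

What did the forecaster make of all this? The forecaster reasoned that C8 should carry most of the nucleophilic character. It reasoned that the acetyl group would drain electron density from C6 and would get in the way of the methyl-bearing alkene carbon. The forecaster judged the alkene to be symmetric and unactivated, so the dipole should set the difference between the two forming bonds. The forecaster expected C8-C1 to be noticeably shorter than C6-C3 at the transition state. In the forecaster's view, the strongly exergonic ring closure and the still-long forming bonds should put the transition state early. And how high should the climb be? The forecaster assumed that the two methyl groups of the alkene would hinder both ends of the dipole. It reasoned that bringing two molecules together would add an entropic cost to the electronic barrier.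

Now to the calculation. How high is the climb? The level is ωB97M-V/def2-TZVP//B3LYP-D3(BJ)/def2-SVP in the gas phase, the energies are given in free energy (harmonic, 1 M) and a barrier is counted from the separated molecules, unless something else is named. We begin with the bare electronic height, a 3.9 kcal/mol barrier at B3LYP-D3(BJ)/def2-SVP in the gas phase, in electronic energy, above the separated molecules. Now wrap the molecules in a continuum: the barrier, counted from the separated molecules, rises by 2.1 kcal/mol on the way from the gas phase into the SMD (solvation model based on density) continuum model of toluene, at B3LYP-D3(BJ)/def2-SVP, in electronic energy. In the second continuum, the barrier, counted from the separated molecules, rises by 2.7 kcal/mol on the way from the gas phase into the SMD (solvation model based on density) continuum model of acetonitrile, at B3LYP-D3(BJ)/def2-SVP, in electronic energy. And the free-energy climb across the methods? On the geometries optimised at B3LYP-D3(BJ)/def2-SVP, the saddle point's and those of the minima on both sides, the barrier in free energy (harmonic, 1 M) above the separated molecules in the gas phase comes to 16.2 kcal/mol at B3LYP-D3(BJ)/def2-SVP, 20.3 kcal/mol at B3LYP-D3(BJ)/def2-TZVP, 20.0 kcal/mol at ωB97X-D/6-311+G(d,p), 18.3 kcal/mol at ωB97X-D/def2-SVP and 20.5 kcal/mol at ωB97M-V/def2-TZVP. The blind forecast of 26.0 kcal/mol for the barrier in free energy (harmonic, 1 M) above the separated molecules at ωB97M-V/def2-TZVP//B3LYP-D3(BJ)/def2-SVP in the gas phase turned out 5.5 kcal/mol too high.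

Where does the path end? The step as a whole comes to a -40.6 kcal/mol reaction energy at ωB97M-V/def2-TZVP//B3LYP-D3(BJ)/def2-SVP in the gas phase, in free energy (harmonic, 1 M), between the separate, relaxed molecules of the two sides.

What does the approach cost the two molecules? The electronic distortion energy of partner A at B3LYP-D3(BJ)/def2-SVP in the gas phase, 11.9 kcal/mol, is larger than that of partner B, 10.3 kcal/mol. Against those costs stands an electronic interaction energy of -18.4 kcal/mol between the two distorted partners at the transition state at B3LYP-D3(BJ)/def2-SVP in the gas phase.

Now the geometry. The path has a single stage. The saddle point, with the acetyl carbonyl group s-cis to the reacting N5-C6 double bond, has a single imaginary frequency of 369i cm-1. Take the methylene end of partner A, where the optimised structure has a C8-C1 distance of 2.20 Å at the transition state. The forecast of 2.15 Å for C8-C1 turned out 0.05 Å too short, which counts as a hit. At the acetyl end the calculation shows a C6-C3 distance of 2.52 Å. The forecast of 2.45 Å for C6-C3 turned out 0.07 Å too short, which counts as a hit. For comparison, the path ends with a C6-C3 distance of 1.58 Å at the product end of the path and a C8-C1 distance of 1.54 Å.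

How far have the bonds come, then? Here you need a yardstick: by bond order is meant the Wiberg bond order in the IAO basis, by charge the IAO charge, at B3LYP-D3(BJ)/def2-SVP. The new bonds stand at C8-C1 with a bond order of 0.38 at the transition state and C6-C3 with a bond order of 0.23. Inside the partners, the saddle point has C3-C1 with a bond order of 1.53, C6-C4 with a bond order of 1.17 and C8-N5 with a bond order of 1.33. Has charge moved across? Partner A has given up 0.03 e of charge at the transition state, and partner B has taken up 0.03 e of charge at the transition state. How is the motion over the saddle shared out? C8-C1 makes up 69% of the stretching of the two forming bonds in the imaginary mode, and C6-C3 makes up 31% of the stretching of the two forming bonds in the imaginary mode. Put one figure on the balance of the two and you get a synchronicity of 0.77 at the transition state. Now count the progress bond by bond. C8-C1 has made 38% of its change in bond order at the transition state, and C6-C3 has made 24% of its change in bond order. The two forming bonds have made 31% of their change in bond order on average. So where on the path does the saddle lie? The blind forecast that the transition state would be early holds: the saddle point is early.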